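What does exchanging the propyl group on the aldehyde for a difluoromethyl group do to the barrier of this ring closure?

Let us begin with the drawing: `CO[C:2]1=[CH:1][CH:9]=[CH:8]C1.CCC[CH:7]=[O:6]>>CCC[C@H:7]1[C@@H:8]2C[C@@:2](OC)([CH:1]=[CH:9]2)[O:6]1`. In the diene `CO[C:2]1=[CH:1][CH:9]=[CH:8]C1`, C2 and C8 are the two ends and C1 and C9 are the inner carbons. The methoxy group sits on C2, and C8 carries no such group. The aldehyde `CCC[CH:7]=[O:6]` has its propyl group directly on C7, the carbonyl carbon. The other member uses the aldehyde `[O:6]=[CH:7]C(F)F`, with a difluoromethyl group in that same place. The one change therefore sits on a reacting atom: C7 is one end of the new bond C8-C7, while O6 closes the new bond C2-O6.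

From the structures alone, the forecaster reasoned that the difluoromethyl group would pull down the empty orbital of the carbonyl. It reasoned that C7 would become markedly more electrophilic. The propyl group was thought to do the opposite. The forecaster expected the difluoromethyl member to have the lower barrier by a clear gap.

Unless something else is named, an energy here is an electronic energy at ωB97M-V/def2-TZVP on geometries from B3LYP-D3(BJ)/def2-SVP in the gas phase and a barrier is counted from the separated molecules. On the direction of the effect, the blind forecast that the difluoromethyl member would have the lower barrier holds: the barrier in electronic energy above the separated molecules at ωB97M-V/def2-TZVP//B3LYP-D3(BJ)/def2-SVP in the gas phase for the difluoromethyl member, 6.1 kcal/mol, is lower than that for the propyl member, 15.2 kcal/mol. Set side by side, the barrier in electronic energy above the separated molecules at ωB97M-V/def2-TZVP//B3LYP-D3(BJ)/def2-SVP in the gas phase of the propyl member lies 9.1 kcal/mol above that of the difluoromethyl member. The blind forecast of 5.0 kcal/mol for the gap by which the difluoromethyl member would lie below the other, both barriers taken in electronic energy above the separated molecules at ωB97M-V/def2-TZVP//B3LYP-D3(BJ)/def2-SVP in the gas phase, came out 4.1 kcal/mol too small.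

Now let us look at each transition state. By bond order is meant the Wiberg bond order in the IAO basis, at B3LYP-D3(BJ)/def2-SVP. The group stands on C7. The bond to ask about next is C8-C7, and then C2-O6. Taking the two members side by side, the two members are about the same in the mean share of their change in bond order that the two forming bonds have made, the share of its change in bond order that C8-C7 has made and the share of its change in bond order that C2-O6 has made, all at the transition state. Within each member, at the transition state of the difluoromethyl member, C2-O6 is less advanced than C8-C7; at the transition state of the propyl member, C2-O6 is less advanced than C8-C7. For how evenly the two forming bonds change, the synchronicity at the transition state of the propyl member, 0.64, is larger than that at the transition state of the difluoromethyl member, 0.58.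

Turning to where the step ends, with `CCC[C@@H]1O[C@]2(OC)C=C[C@H]1C2` and `CO[C@@]12C=C[C@@H](C1)[C@H](C(F)F)O2` as the products, the reaction energy in electronic energy between the separate, relaxed molecules of the two sides at ωB97M-V/def2-TZVP//B3LYP-D3(BJ)/def2-SVP in the gas phase for the propyl member, -12.7 kcal/mol, is higher than that for the difluoromethyl member, -21.2 kcal/mol. Last comes one further pair of barriers: the barrier in electronic energy above the separated molecules at B3LYP-D3(BJ)/def2-SVP in the gas phase for the propyl member, 12.5 kcal/mol, is higher than that for the difluoromethyl member, 2.2 kcal/mol.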